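The forecaster pictured a carbonyl group adding across a carbon-carbon double bond in one elementary step. What has to be known before anything else is which molecule carries which atom. Partner A is `[CH2:8]=[CH:5]N`, which bears C5 and C8, and partner B is `[O:1]=[C:9](O)O`, which bears O1 and C9. The drawn product has C9 joined to C5 and O1 joined to C8, so a four-membered ring closes, with the amino group on C5 and two hydroxyl groups on C9. Two bonds form, C9-C5 and O1-C8, while C5-C8 and C9-O1 each drops to a single bond.

What might such a closure cost, and what should its saddle point look like? The forecaster reasoned that the cost would lie in twisting the two pi systems and in forcing four atoms into a ring. It argued that the amino group would push C8 toward the carbonyl carbon. The bonds to be made join C5 to C9 and C8 to O1. To the forecaster a stepwise route would leave positive character on C8 without stabilisation. The forecaster concluded that the step should be concerted and fairly synchronous. The lone pairs of the hydroxyl groups should dampen the carbonyl carbon, and the forecaster judged the four-centre closure orbitally disfavoured; from this it inferred a figure for the barrier. The forecaster expected both forming bonds to be stretched at the saddle point, with the carbon-carbon bond the longer of the pair. It expected the transition state to sit centrally along the path.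

Each of these claims needs its own test, and geometry is the plainest place to begin. Take the carbon-carbon contact. The optimised structure has a C9-C5 distance of 1.92 Å at the transition state, set against a C9-C5 distance of 1.56 Å at the product end of the path. The blind forecast of 2.20 Å for C9-C5 at the transition state is 0.28 Å longer than the calculated value.

And the carbon-oxygen contact? The computed saddle point shows an O1-C8 distance of 2.00 Å, set against an O1-C8 distance of 1.45 Å at the product end of the path. The blind forecast of 2.00 Å for O1-C8 at the transition state is exactly the calculated value and counts as a hit. The guess that the carbon-carbon bond would be the longer of the pair at the saddle point does not hold: it is the shorter.

How much bonding do those distances stand for? For that question, by bond order is meant the Wiberg bond order in the IAO basis, by charge the IAO charge, at B3LYP-D3(BJ)/def2-SVP. The bond order of C9-C5 at the transition state, 0.43, is larger than that of O1-C8, 0.31. Measured against the product, C9-C5 has covered 48% of the way to its product bond order at the transition state, and O1-C8 has covered 33% of the way to its product bond order. What remains of the two bonds that end up single? The calculation has a bond order of 1.26 for C5-C8 and a bond order of 1.22 for C9-O1. On average the two forming bonds stand at 41% of their change in bond order. Where, then, does the saddle point stand on the path? The blind forecast that the transition state would be central holds: the saddle point is central.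

A sceptic would next ask how much charge has moved between the molecules. Partner A has given up 0.24 e of charge at the transition state, and partner B has taken up 0.24 e of charge at the transition state. At the oxygen, the calculation has O1 with a charge of -0.51 e at the reactant end of the path and O1 with a charge of -0.61 e at the transition state.

That leaves the energy, and its terms must be fixed before any figure means anything. Energies are given in electronic energy at M06-2X/def2-TZVP//B3LYP-D3(BJ)/def2-SVP in the gas phase, unless something else is named, and a barrier is counted from the complex of the two partners. What does it take to bend each molecule into its saddle-point shape? The electronic distortion energy of partner A at B3LYP-D3(BJ)/def2-SVP in the gas phase, 10.5 kcal/mol, is smaller than that of partner B, 33.3 kcal/mol. Next comes an electronic interaction energy of 25.5 kcal/mol between the two distorted partners at the transition state at B3LYP-D3(BJ)/def2-SVP in the gas phase. How do the two ends of the path compare? The calculation has a 25.3 kcal/mol reaction energy in electronic energy between the minima at the two ends of the path at M06-2X/def2-TZVP//B3LYP-D3(BJ)/def2-SVP in the gas phase.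

How high, finally, is the saddle point itself? In the calculation, the barrier in electronic energy above the complex of the two partners in the gas phase, always with the saddle point and the minima on both sides as optimised at B3LYP-D3(BJ)/def2-SVP, comes to 83.8 kcal/mol at B3LYP-D3(BJ)/def2-SVP, 78.9 kcal/mol at ωB97M-V/def2-TZVP and 80.6 kcal/mol at M06-2X/def2-TZVP. The blind forecast of 42.0 kcal/mol for the barrier in electronic energy above the complex of the two partners at M06-2X/def2-TZVP//B3LYP-D3(BJ)/def2-SVP in the gas phase lies 38.6 kcal/mol under the calculated value.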